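Each molecule on the left of this scheme carries its substituents on the terminal carbon of a carbon-carbon-oxygen chain of two cumulated double bonds: `O=[C:4]=[CH:9]Cl.C[C:7](F)=[C:8]=O>>C[C@@:7]1(F)[C:4](=O)[C@@H:9](Cl)[C:8]1=O`. The step drawn here, read from left to right, is a [2+2] cycloaddition of two ketenes to a cyclobutane-1,3-dione.

In `O=[C:4]=[CH:9]Cl`, the central carbon C4 is doubly bonded to oxygen and to C9, and C9 bears one hydrogen and one chlorine. In `C[C:7](F)=[C:8]=O`, the central carbon C8 is doubly bonded to oxygen and to C7, and C7 bears a methyl group and a fluorine. The central carbons C4 and C8 carry no substituent beyond their oxygen and their neighbouring carbon, so both halogens stand on terminal carbons, one in each ketene. C9 carries a hydrogen at the position where C7 carries a methyl group.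

Two bonds form, and each joins the terminal carbon of one ketene to the central carbon of the other. C9-C8 is the new bond from the chlorine-bearing carbon to the central carbon of the fluorinated ketene. C4-C7 is the new bond from the central carbon of the chlorinated ketene to the fluorine-bearing carbon. Within the ketenes, C9-C4 drops to a single bond, and C7-C8 drops to a single bond. The product, `C[C@:7]1(F)[C:8](=O)[C@H:9](Cl)[C:4]1=O`, holds a new four-membered ring. C4 and C8 each bear a ketone oxygen and stand across the ring from each other, while C7 bears its methyl group and fluorine and C9 its hydrogen and chlorine, each of these two drawn as a stereocentre.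

Geometries from B3LYP-D3(BJ)/def2-SVP; on them electronic energies in the gas phase, barriers from the separated molecules. The barrier of this step: 8.3 kcal/mol at M06-2X/def2-TZVP; 8.6 kcal/mol at ωB97M-V/def2-TZVP; the move, +0.3 kcal/mol. The class's own record, 99 steps computed alike: a median move of -0.4 kcal/mol, eight of ten from -1.3 kcal/mol to +0.2 kcal/mol: this step lies over the upper end of that span. A small median move, -0.4 kcal/mol: on a next step of this class computed alike allow for 0.9 kcal/mol around the barrier at M06-2X/def2-TZVP with the median added: so near the sum came to the barrier at ωB97M-V/def2-TZVP in eight of ten or more of these steps. For this step the sum is 7.9 kcal/mol and the barrier at ωB97M-V/def2-TZVP 8.6 kcal/mol: 0.7 kcal/mol apart, within the allowance.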